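All right, let us start with what is on the board. Our reactant is `CC(C)(C)[C:1]1=[CH:10][CH2:7][CH:2]=[CH:9][CH2:3]1`, a ring of six carbons with a tert-butyl group on C1. C1 carries the double bond to C10, and its other ring neighbour is C3, a methylene carbon holding H3. Across the ring stands the second methylene carbon, C7, holding H7, with C10 on one side and C2 on the other. C2 and C9 share the second double bond, and C9 closes the ring at C3.

The tert-butyl group therefore sits on a ring carbon right next to one of the two carbons that lose a hydrogen. The products are `CC(C)(C)[c:1]1[cH:10][cH:7][cH:2][cH:9][cH:3]1` and a hydrogen molecule. Two bonds break, C7-H7 and C3-H3, and one new bond forms, H7-H3. C7-C10 and C7-C2 gain double-bond character, and C1-C3 and C3-C9 do as well.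

The saddle point and the minima on both sides were optimised at B3LYP-D3(BJ)/def2-SVP, and every other level here is a single point on those geometries. So we have two questions to put up. How far does the barrier differ from level to level on this one set of structures? And what does each level give for the energy between the two sides of the reaction?

We need one convention on the board before any energy: barriers are counted from the reactant at its lowest located minimum; unless something else is named they are given in electronic energy, in the gas phase, at B3LYP-D3(BJ)/def2-SVP. We begin with the basis set alone: going from B3LYP-D3(BJ)/def2-SVP to B3LYP-D3(BJ)/def2-TZVP//B3LYP-D3(BJ)/def2-SVP, in electronic energy in the gas phase, moves the barrier, counted from the reactant at its lowest located minimum, by 0.3 kcal/mol, which counts as about the same. Now we keep that basis set and write up a second functional: going from B3LYP-D3(BJ)/def2-SVP to PBE0-D3(BJ)/def2-TZVP//B3LYP-D3(BJ)/def2-SVP, in electronic energy in the gas phase, moves the barrier, counted from the reactant at its lowest located minimum, by 0.2 kcal/mol, which counts as about the same. A third functional goes on the same basis set: going from B3LYP-D3(BJ)/def2-SVP to ωB97M-V/def2-TZVP//B3LYP-D3(BJ)/def2-SVP, in electronic energy in the gas phase, raises the barrier, counted from the reactant at its lowest located minimum, by 3.4 kcal/mol. The fourth functional comes with the basis set of the geometry: going from B3LYP-D3(BJ)/def2-SVP to ωB97X-D/def2-SVP//B3LYP-D3(BJ)/def2-SVP, in electronic energy in the gas phase, raises the barrier, counted from the reactant at its lowest located minimum, by 4.9 kcal/mol.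

Now we write the barriers themselves, in the same order, with the level of the geometry at the head: keeping the structures of the saddle point and of the minima on both sides as B3LYP-D3(BJ)/def2-SVP gave them, the barrier in electronic energy above the reactant at its lowest located minimum in the gas phase is 45.0 kcal/mol at B3LYP-D3(BJ)/def2-SVP, 45.3 kcal/mol at B3LYP-D3(BJ)/def2-TZVP, 44.8 kcal/mol at PBE0-D3(BJ)/def2-TZVP, 48.4 kcal/mol at ωB97M-V/def2-TZVP and 49.8 kcal/mol at ωB97X-D/def2-SVP.

That leaves the two ends of the step, and we take them in the same order. For the level of the geometry, we write down a reaction energy in electronic energy between the separate, relaxed molecules of the two sides at B3LYP-D3(BJ)/def2-SVP in the gas phase that comes to -1.9 kcal/mol. Beside it goes a reaction energy in electronic energy between the separate, relaxed molecules of the two sides at B3LYP-D3(BJ)/def2-TZVP//B3LYP-D3(BJ)/def2-SVP in the gas phase that comes to -3.8 kcal/mol. The next line on the board holds a reaction energy in electronic energy between the separate, relaxed molecules of the two sides at PBE0-D3(BJ)/def2-TZVP//B3LYP-D3(BJ)/def2-SVP in the gas phase that comes to 1.2 kcal/mol. Under that we put a reaction energy in electronic energy between the separate, relaxed molecules of the two sides at ωB97M-V/def2-TZVP//B3LYP-D3(BJ)/def2-SVP in the gas phase that comes to 0.8 kcal/mol. The column ends with a reaction energy in electronic energy between the separate, relaxed molecules of the two sides at ωB97X-D/def2-SVP//B3LYP-D3(BJ)/def2-SVP in the gas phase that comes to 2.8 kcal/mol.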